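`FC(F)(F)[C:7]#[N+:2][O-:3].COC(=O)[C:6](F)=[CH2:8]`

On seeing the two structures, the forecaster thought of a cycloaddition in which the three-atom unit C7, N2, O3 would add across the double bond between C6 and C8. As drawn, the reactants are `[O-:3][N+:2]#[C:7]C(F)(F)F` and `[CH2:8]=[C:6](F)C(=O)OC`, and the product `COC(=O)[C@:6]1(F)[CH2:8][O:3][N:2]=[C:7]1C(F)(F)F` contains a ring of five atoms. To fix the names: partner A is `[O-:3][N+:2]#[C:7]C(F)(F)F`, which bears N2, O3 and C7, and partner B is `[CH2:8]=[C:6](F)C(=O)OC`, which bears C6 and C8. C7 carries the trifluoromethyl group; C6 carries a fluorine and the ester group; C8 is a methylene end. The new bonds are C7-C6 and O3-C8.

The forecaster reasoned that this way of joining the ends was the electronically mismatched one. It argued that the ester group would pull density from the double bond, so that C8 should be the carbon best suited to meet C7, whereas here C8 would meet O3; this argument was mistaken, since that pull by itself suits C8 to the nucleophilic end, which in a nitrile oxide is the oxygen. The forecaster judged the trifluoromethyl group to make partner A reactive, but it thought that two electron-poor partners would weaken the leading orbital interaction. The forecaster also assumed that the trifluoromethyl group would find the approach to the doubly substituted C6 costly. A barrier above that of a well-matched case was therefore expected. For the geometry, the forecaster pictured C7-C6 as the longer of the two forming distances and expected O3-C8 to be somewhat shorter, with the two expected to stay close to each other. The forecaster guessed a central transition state, since it thought the reaction would release only a moderate amount of energy and the barrier would not be small.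

Geometry comes first in the computed results. The reacting atoms form a ring of five atoms at the saddle point, with the ester carbonyl group s-cis to the C6-C8 double bond, and the path runs in one stage. The optimised structure has C7-C6 at 2.21 Å at the transition state. The forecast of 2.30 Å for C7-C6 is 0.09 Å longer than the calculated value and counts as a hit. The second contact appears as O3-C8 at 2.25 Å. For this oxygen-to-methylene distance, the forecast of 2.15 Å for O3-C8 is 0.10 Å shorter than the calculated value and counts as a hit.

How far have the bonds come at this point? A convention is needed here: the charges are IAO charges and the bond orders are of Wiberg's kind, in the IAO basis, at B3LYP-D3(BJ)/def2-SVP. By that count, C7-C6 stands at 30% of its change in bond order at the transition state, and O3-C8 stands at 28% of its change in bond order. Within the two partners, the saddle point shows a C7-N2 bond order of 2.08 and a C6-C8 bond order of 1.55. On the position along the path, the blind forecast that the transition state would be central does not hold: this is an early transition state.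

The energies remain, and they too need a convention: unless something else is named, an energy here is an electronic energy with zero-point energy at ωB97M-V/def2-TZVP on geometries from B3LYP-D3(BJ)/def2-SVP in the gas phase, and a barrier is counted from the complex of the two partners. A decomposition is available from the separated molecules: the 20.4 kcal/mol of electronic energy to distort partner A, the 5.5 kcal/mol of electronic energy to distort partner B and the electronic interaction energy of -16.9 kcal/mol between them add up to the barrier of 9.0 kcal/mol in electronic energy above the separated molecules at B3LYP-D3(BJ)/def2-SVP in the gas phase. The ring closure ends with a reaction energy in electronic energy with zero-point energy between the minima at the two ends of the path at ωB97M-V/def2-TZVP//B3LYP-D3(BJ)/def2-SVP in the gas phase that comes to -43.6 kcal/mol. The calculation finds a barrier in electronic energy with zero-point energy above the complex of the two partners at ωB97M-V/def2-TZVP//B3LYP-D3(BJ)/def2-SVP in the gas phase that comes to 18.1 kcal/mol. Set against this value, the blind forecast of 14.0 kcal/mol for the barrier in electronic energy with zero-point energy above the complex of the two partners at ωB97M-V/def2-TZVP//B3LYP-D3(BJ)/def2-SVP in the gas phase lies 4.1 kcal/mol under the calculated value.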